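`Br[C:9]#[N+:1][O-:6].C[C:3]1=[CH:8]CCC1=O`

Look at the ring in which the bonds change: at the saddle point the reacting atoms C9, N1, O6, C8 and C3 form a ring of five atoms. Where do they come from? Three of them, C9, N1 and O6, lie in a row in `Br[C:9]#[N+:1][O-:6]`, with bromine on C9 and a formal negative charge on O6. The other two, C3 and C8, are the ends of the ring double bond in `C[C:3]1=[CH:8]CCC1=O`; C3 carries the methyl group and stands next to the carbonyl carbon. What has to happen? Two new bonds close the ring: C9-C3 forms and O6-C8 forms. As drawn, C9-N1 drops to a double bond and C3-C8 drops to a single bond. The product is `C[C@@:3]12C(=O)CC[C@@H:8]1[O:6][N:1]=[C:9]2Br`, in which the new ring shares the C3-C8 edge with the cyclopentanone ring.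

Now you need an energy, and an energy always belongs to a level. Here is the convention: the level is B3LYP-D3(BJ)/def2-SVP in the gas phase and the energies are given in electronic energy, unless something else is named; a barrier is counted from the separated molecules. The saddle point and the minima on both sides were optimised at that level; each other level is a single point on those structures. How does the barrier differ when you go from the geometry's own level to each of the others?

Take the shifts before the barriers. For the level with the related name, set against B3LYP-D3(BJ)/def2-SVP, B3LYP/6-31G(d)//B3LYP-D3(BJ)/def2-SVP raises the barrier, counted from the separated molecules, by 6.9 kcal/mol, both in electronic energy in the gas phase. For the remaining level, set against B3LYP-D3(BJ)/def2-SVP, ωB97M-V/def2-TZVP//B3LYP-D3(BJ)/def2-SVP raises the barrier, counted from the separated molecules, by 4.9 kcal/mol, both in electronic energy in the gas phase.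

And how high is the barrier itself in each case? Keeping that order of levels, the barrier in electronic energy above the separated molecules in the gas phase, always with the saddle point and the minima on both sides as optimised at B3LYP-D3(BJ)/def2-SVP, comes to 5.0 kcal/mol at B3LYP-D3(BJ)/def2-SVP, 11.9 kcal/mol at B3LYP/6-31G(d) and 9.9 kcal/mol at ωB97M-V/def2-TZVP.

What about the energy of the product side? At the geometry's own level you find a reaction energy of -45.2 kcal/mol in electronic energy between the separate, relaxed molecules of the two sides at B3LYP-D3(BJ)/def2-SVP in the gas phase. The next single point yields a reaction energy of -41.5 kcal/mol in electronic energy between the separate, relaxed molecules of the two sides at B3LYP/6-31G(d)//B3LYP-D3(BJ)/def2-SVP in the gas phase. The remaining one comes to a reaction energy of -52.5 kcal/mol in electronic energy between the separate, relaxed molecules of the two sides at ωB97M-V/def2-TZVP//B3LYP-D3(BJ)/def2-SVP in the gas phase.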